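In the reactant `C/[N:7]=[C:6](\N)[C:8](C)(N)[NH:3]C`, a methyl group sits on N7 and an amino group on C6, and a double bond joins C6 to N7; these atoms and the amino group make up an amidine unit. Next to C6 stands C8, a carbon with four single bonds: to C6, to a methyl group, to an amino group and to N3. N3 is a secondary amine nitrogen with a methyl group and one hydrogen, which gives C8 two nitrogens. The step as a whole is `C/[N:7]=[C:6](\N)[C:8](C)(N)[NH:3]C>>C[N:7]1[C:6](N)([NH:3]C)[C:8]1(C)N`. The steps of its class are taken from two public data sets and computed anew: those in which the same pattern of bonds between the same elements forms, breaks and changes in order. Here four bonds change among N3, C6, N7 and C8. The C8-N3 bond breaks, and the methylamino group is lost from C8. The N3-C6 bond forms, and the methylamino group ends up on the amidine carbon. C8-N7 closes as a new bond, and C6-N7 drops to a single bond. The bond between the two carbons stays in place, as does the amino group on each of them. No hydrogen moves: N3 keeps its hydrogen and its methyl group, and the reactant and the product are isomers. At the saddle point the reacting atoms form a ring of four atoms. The product holds a new three-membered ring of N7, C6 and C8, an aziridine with a methyl group on N7; outside the ring, C6 now bears the amino group and the methylamino group, and C8 the amino group and the methyl group. Electronic energies in the gas phase, barriers from the minimum at the reactant end of the path; both levels on geometries from B3LYP-D3(BJ)/def2-SVP. This step's barrier is 64.6 kcal/mol at M06-2X/def2-TZVP and 63.3 kcal/mol at ωB97M-V/def2-TZVP: it moves by -1.3 kcal/mol. The class's own record, 101 steps computed alike: a median move of -0.8 kcal/mol, eight of ten from -1.9 kcal/mol to +0.4 kcal/mol: this step lies inside that span. What to allow for on a next step of this class computed alike: 1.2 kcal/mol around the barrier at M06-2X/def2-TZVP with the class's median added, as in eight of ten or more of these steps. For this step too the sum came within the allowance: 63.8 kcal/mol, 0.5 kcal/mol from its barrier at ωB97M-V/def2-TZVP; taken as it is, the barrier at M06-2X/def2-TZVP misses that at ωB97M-V/def2-TZVP by 1.3 kcal/mol; this step is one of the 101 steps counted.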